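The bonds to be made in `C[C:2]#[N+:5][CH2-:9].C1CC[C:8](=[O:4])C1>>C[C:2]1=[N:5][CH2:9][O:4][C:8]12CCCC2` are C2-C8 and C9-O4, and no bond has to be broken outright. The step drawn here, read from left to right, is a 1,3-dipolar cycloaddition of a nitrile ylide to a carbonyl group. The ylide is `C[C:2]#[N+:5][CH2-:9]`, with a reacting unit of three atoms: C2 at one end, carrying a methyl group; N5 in the middle, with a formal positive charge and a triple bond to C2; and C9 at the other end, a methylene carbon with a formal negative charge. The carbonyl partner is cyclopentanone, `C1CC[C:8](=[O:4])C1`, a saturated carbocycle of five atoms in which C8 bears a double bond to O4. The product is `C[C:2]1=[N:5][CH2:9][O:4][C:8]12CCCC2`, a single molecule with no formal charges. C2-C8 forms between the ylide carbon that bears the methyl group and the carbonyl carbon. C9-O4 forms between the methylene end of the ylide and the carbonyl oxygen. C8-O4 drops to a single bond, and the carbon-nitrogen triple bond of the ylide is a carbon-nitrogen double bond on the product side. C2, N5, C9, O4 and C8 make up a new five-membered ring with one oxygen and one nitrogen in it. C8 is the spiro atom, shared by this new ring and the carbocycle of the ketone. The geometries, the harmonic frequencies and the energies all come from one level, B3LYP-D3(BJ)/def2-SVP in the gas phase; the two reaction energies told here are taken between the separate, relaxed molecules of the two sides, as the product side's energy less the reactant side's; throughout this class two molecules become one. This step has an electronic reaction energy of -52.0 kcal/mol; with zero-point energy it stands at -46.3 kcal/mol: a correction of +5.7 kcal/mol. Every vibration keeps some energy even at absolute zero, its zero-point energy; where two molecules join, part of their translation and rotation turns into new vibrations, which add to the product side's zero-point energy. For the 22,029 computed steps of whatever class in which two molecules become one, the largest with 28 non-hydrogen atoms, the median correction is +4.5 kcal/mol, four in five from +3.4 kcal/mol to +5.6 kcal/mol; for a similar step of a class not counted here: add 4.5 kcal/mol to its electronic reaction energy; margin 1.1 kcal/mol. That margin comes from the classes counted, most of them cycloadditions, and holds less often outside them. Narrowed to this class (51 counted steps) the median correction is +6.0 kcal/mol and four in five fall between +5.6 kcal/mol and +6.6 kcal/mol; this step lies inside that range. With the class known, add 6.0 kcal/mol to a further step's electronic reaction energy to get the one with zero-point energy, with a margin of 0.6 kcal/mol (how far that range reaches from its median); a margin here is on the correction alone, not on the reaction energy's own accuracy. On this step the coarser rule gives -47.5 kcal/mol against -46.3 kcal/mol computed: 1.2 kcal/mol apart, outside the coarser rule's margin of 1.1 kcal/mol. The class's rule yields -52.0 kcal/mol plus 6.0 kcal/mol, that is -46.0 kcal/mol, and leaves 0.3 kcal/mol to the computed -46.3 kcal/mol: inside the class's margin of 0.6 kcal/mol; of the two the class's rule lands nearer.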